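One molecule, `[CH2:8]=[S+:4][O-:3]`, has a methylene end, C8, double-bonded to a positively charged sulfur, S4, and that sulfur also carries a negatively charged oxygen, O3. The other, `COC(=O)[CH:5]=[CH2:1]`, is an alkene with a methylene end, C1, at one side of the double bond and C5, which bears the ester group, at the other. So C8 and O3 are the two outer atoms of a three-atom unit, and C1 and C5 are the two ends of the alkene. Two bonds form in this step: C8-C1 and O3-C5 are both new. C8-S4 drops to a single bond, and C1-C5 drops to a single bond. The drawn product, `COC(=O)[C@@H:5]1[CH2:1][CH2:8][S:4][O:3]1`, has a ring of five atoms, O3, S4, C8, C1 and C5, with the ester group on C5, right beside O3.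

The saddle point and the minima on both sides were optimised at B3LYP-D3(BJ)/def2-SVP, and every other level here is a single point on those structures. At the saddle point the reacting atoms form a ring of five atoms; the approach is endo, and the ester carbonyl group is s-cis to the C1-C5 double bond. How high is the barrier for this pair? What does it come to at each of the other levels, and what becomes of the reaction energy?

The level is B3LYP-D3(BJ)/def2-SVP in the gas phase and the energies are given in electronic energy, unless something else is named; a barrier is counted from the separated molecules. The calculation gives a 3.7 kcal/mol barrier in electronic energy above the separated molecules at B3LYP-D3(BJ)/def2-SVP in the gas phase. The single point that keeps the method and swaps in another basis set comes out with an 11.6 kcal/mol barrier in electronic energy above the separated molecules at B3LYP-D3(BJ)/def2-TZVP//B3LYP-D3(BJ)/def2-SVP in the gas phase. A single point with a new functional and a new basis set yields a 12.5 kcal/mol barrier in electronic energy above the separated molecules at ωB97X-D/6-311+G(d,p)//B3LYP-D3(BJ)/def2-SVP in the gas phase.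

Now the energy of closing the ring. The first entry is a reaction energy in electronic energy between the separate, relaxed molecules of the two sides at B3LYP-D3(BJ)/def2-SVP in the gas phase that comes to -43.6 kcal/mol. With the other basis set there is a reaction energy in electronic energy between the separate, relaxed molecules of the two sides at B3LYP-D3(BJ)/def2-TZVP//B3LYP-D3(BJ)/def2-SVP in the gas phase that comes to -26.0 kcal/mol. The last single point gives a reaction energy in electronic energy between the separate, relaxed molecules of the two sides at ωB97X-D/6-311+G(d,p)//B3LYP-D3(BJ)/def2-SVP in the gas phase that comes to -41.9 kcal/mol.

Back to the barrier: how big is the gap between the geometry's own level and each single point? In electronic energy in the gas phase, the change from B3LYP-D3(BJ)/def2-SVP to B3LYP-D3(BJ)/def2-TZVP//B3LYP-D3(BJ)/def2-SVP raises the barrier, counted from the separated molecules, by 7.9 kcal/mol. For the second single point, in electronic energy in the gas phase, the change from B3LYP-D3(BJ)/def2-SVP to ωB97X-D/6-311+G(d,p)//B3LYP-D3(BJ)/def2-SVP raises the barrier, counted from the separated molecules, by 8.8 kcal/mol. Outside that comparison, ωB97M-V/def2-TZVP, which benchmarks usually find more accurate, gives this step a barrier of 15.2 kcal/mol and a reaction energy of -34.5 kcal/mol on the same geometries.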